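`c1cc([C:6](/[CH:8]=[CH:4]\[CH:1]=[CH2:9])=[O:3])ccn1`

Let me take the bonds one by one. C9-O3 forms; that is the only new bond, and no bond breaks outright. The rest is a reshuffling of the chain. C9-C1 drops to a single bond. C1-C4 rises to a double bond. C4-C8 drops to a single bond. C8-C6 rises to a double bond. C6-O3 drops to a single bond. I check this against the drawing of the whole step, `c1cc([C:6](/[CH:8]=[CH:4]\[CH:1]=[CH2:9])=[O:3])ccn1>>c1cc([C:6]2=[CH:8][CH:4]=[CH:1][CH2:9][O:3]2)ccn1`.

The reactant is `[CH2:9]=[CH:1]/[CH:4]=[CH:8]\[C:6](=[O:3])c1ccncc1`. It is an open chain. The carbonyl carbon C6 carries the pyridyl ring on one side and C8 on the other. From C8 the chain runs through C4 and C1 to the methylene end C9. O3 sits at one end of this chain of six atoms, C9 at the other. Joining the ends closes a ring, so the product `[CH:4]1=[CH:1][CH2:9][O:3][C:6](c2ccncc2)=[CH:8]1` holds a six-membered ring with one oxygen in it. The pyridyl group stays on C6 and none of its bonds changes.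

Now I need energies, and I fix the convention once: the level is B3LYP-D3(BJ)/def2-SVP in the gas phase and the energies are given in electronic energy, unless something else is named; a barrier is counted from the reactant at its lowest located minimum. All stationary points were optimised there, and every other level named below is a single point on those structures.

How high is the climb to the saddle point? For this ring closure I get a barrier of 20.8 kcal/mol in electronic energy above the reactant at its lowest located minimum at B3LYP-D3(BJ)/def2-SVP in the gas phase. And where does the ring end up against the open chain? The two sides are separated by a reaction energy of -1.9 kcal/mol in electronic energy between the separate, relaxed molecules of the two sides at B3LYP-D3(BJ)/def2-SVP in the gas phase.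

How far do these two numbers differ at other levels? I keep the method and change the basis set. For the climb, going from B3LYP-D3(BJ)/def2-SVP to B3LYP-D3(BJ)/def2-TZVP//B3LYP-D3(BJ)/def2-SVP, in electronic energy in the gas phase, moves the barrier, counted from the reactant at its lowest located minimum, by 0.1 kcal/mol, which counts as about the same. The balance of the two sides is then a reaction energy of 0.0 kcal/mol in electronic energy between the separate, relaxed molecules of the two sides at B3LYP-D3(BJ)/def2-TZVP//B3LYP-D3(BJ)/def2-SVP in the gas phase.

Next level. Here going from B3LYP-D3(BJ)/def2-SVP to M06-2X/def2-TZVP//B3LYP-D3(BJ)/def2-SVP, in electronic energy in the gas phase, raises the barrier, counted from the reactant at its lowest located minimum, by 1.8 kcal/mol. The ring and the chain stand at a reaction energy of -5.3 kcal/mol in electronic energy between the separate, relaxed molecules of the two sides at M06-2X/def2-TZVP//B3LYP-D3(BJ)/def2-SVP in the gas phase.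

Next level again. This time going from B3LYP-D3(BJ)/def2-SVP to PBE0-D3(BJ)/def2-TZVP//B3LYP-D3(BJ)/def2-SVP, in electronic energy in the gas phase, lowers the barrier, counted from the reactant at its lowest located minimum, by 1.6 kcal/mol. For the two sides I note a reaction energy of -5.5 kcal/mol in electronic energy between the separate, relaxed molecules of the two sides at PBE0-D3(BJ)/def2-TZVP//B3LYP-D3(BJ)/def2-SVP in the gas phase.

One level remains. There going from B3LYP-D3(BJ)/def2-SVP to ωB97X-D/6-311+G(d,p)//B3LYP-D3(BJ)/def2-SVP, in electronic energy in the gas phase, raises the barrier, counted from the reactant at its lowest located minimum, by 1.7 kcal/mol. The accompanying balance is a reaction energy of -2.2 kcal/mol in electronic energy between the separate, relaxed molecules of the two sides at ωB97X-D/6-311+G(d,p)//B3LYP-D3(BJ)/def2-SVP in the gas phase.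

I set the heights side by side: on the geometries optimised at B3LYP-D3(BJ)/def2-SVP, the saddle point's and those of the minima on both sides, the barrier in electronic energy above the reactant at its lowest located minimum in the gas phase comes to 20.8 kcal/mol at B3LYP-D3(BJ)/def2-SVP, 20.9 kcal/mol at B3LYP-D3(BJ)/def2-TZVP, 22.7 kcal/mol at M06-2X/def2-TZVP, 19.3 kcal/mol at PBE0-D3(BJ)/def2-TZVP and 22.5 kcal/mol at ωB97X-D/6-311+G(d,p).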